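The diene ring of `O=c1o[c:1](-c2ccccc2)[cH:3][cH:4][cH:2]1` has different groups at its two ends. C1 carries the phenyl group and the ring oxygen, whereas C2 carries one hydrogen and stands next to the carbonyl carbon of the lactone. Between them lie C3 and C4, each with one hydrogen. The partner `[CH:5]#[CH:7]` has one hydrogen on C5 and one on C7, and its two ends are alike. The step as drawn is `O=c1o[c:1](-c2ccccc2)[cH:3][cH:4][cH:2]1.[CH:5]#[CH:7]>>O=C1O[C@@:1]2(c3ccccc3)[CH:3]=[CH:4][C@@H:2]1[CH:5]=[CH:7]2`. As drawn, from left to right, this step is a Diels-Alder reaction of a 2-pyrone with an alkyne. Two bonds form, C2-C5 and C1-C7. In the drawn product `O=C1O[C@:1]2(c3ccccc3)[CH:7]=[CH:5][C@H:2]1[CH:4]=[CH:3]2`, C1 is bonded to the ring oxygen, the phenyl group, C3 and C7, and the lactone link joins C1 to C2.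

From these structures alone, what should happen? The forecaster expected a single stage through one transition state. It reasoned that the alkyne could not stabilize a zwitterion or a diradical well. The forecaster assumed that the symmetric alkyne would offer no electronic preference for either end of the diene. It reasoned that C1 would be the harder end to pyramidalize, with its phenyl group, and that C2 would be the open end. The forecaster concluded that C2-C5 would change before C1-C7. The transition state was expected to be central, midway in bond development between reactant and product. The forecaster judged acetylene a reluctant partner. It reasoned that the ring would have to surrender its delocalization. Both costs were expected to enter the barrier.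

In what follows, energies are given in electronic energy at B3LYP-D3(BJ)/def2-SVP in the gas phase, unless something else is named, and a barrier is counted from the complex of the two partners; the bond orders are of Wiberg's kind, in the IAO basis and the charges are IAO charges.

Where does the transition state lie? The transition state lies at 43% of the stretch of the path in which the bonds change. The blind forecast that the transition state would be central does not hold: judged by how far the bond changes have come at the transition state, 35% on average (under 40% early, over 60% late), the transition state is early; the per cent of the stretch says where it lies on the way, which is another measure.

The atoms to look at there are the two pairs C2 and C5, C1 and C7. 43% into the stretch of the path in which the bonds change, the electronic energy at B3LYP-D3(BJ)/def2-SVP in the gas phase stands at 27.3 kcal/mol above the complex of the two partners; C2-C5 is 2.17 Å long (bond order 0.36), C1-C7 is 2.23 Å long (0.33). For the climb to this saddle point the calculation finds a barrier of 27.9 kcal/mol in electronic energy above the complex of the two partners at ωB97M-V/def2-TZVP//B3LYP-D3(BJ)/def2-SVP in the gas phase. Along the path itself the same climb comes out as a barrier of 27.3 kcal/mol in electronic energy above the complex of the two partners at B3LYP-D3(BJ)/def2-SVP in the gas phase. The blind forecast of 29.0 kcal/mol for the barrier in electronic energy above the complex of the two partners at B3LYP-D3(BJ)/def2-SVP in the gas phase lies 1.7 kcal/mol over the calculated value and counts as a hit.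

Do C2-C5 and C1-C7 change together or one after the other? C2-C5 and C1-C7 are about equally far along at the transition state. C2-C5 reaches half of its change at 51% of the stretch of the path in which the bonds change, and C1-C7 reaches half of its change at 54% of that stretch. On their sequence, the blind forecast that C2-C5 would change before C1-C7 along the path stays open: the calculation does not settle it. The forecast that the path would run in one stage holds: the path has a single stage.

Then the two new bonds C2-C5 and C1-C7 are the ones to look at again. 95% into the stretch of the path in which the bonds change, the electronic energy at B3LYP-D3(BJ)/def2-SVP in the gas phase stands at 14.6 kcal/mol below the complex of the two partners; C2-C5 is 1.64 Å long (bond order 0.92), C1-C7 is 1.70 Å long (0.89). At 95% of that stretch the path is not yet at its end: the energy there lies 10.4 kcal/mol above the minimum at the product end of the path. The step as a whole has a -25.0 kcal/mol reaction energy in electronic energy between the minima at the two ends of the path at B3LYP-D3(BJ)/def2-SVP in the gas phase.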